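Start with what hangs on the reacting atoms in `FC(F)[C:8]#[N+:6][S-:4].C[C:5](c1c(F)c(F)c(F)c(F)c1F)=[O:3]>>C[C@@:5]1(c2c(F)c(F)c(F)c(F)c2F)[S:4][N:6]=[C:8](C(F)F)[O:3]1`. C8 carries a difluoromethyl group and is drawn with a triple bond to N6, which bears the formal plus charge. S4, at the end of that chain, bears the formal minus charge. C5 is a ketone carbon with a methyl group and a fluorinated aromatic ring on it, and O3 is its carbonyl oxygen. The ring on C5 carries fluorine on all five free positions. Partner A is `FC(F)[C:8]#[N+:6][S-:4]`, which bears S4, N6 and C8, and partner B is `C[C:5](=[O:3])c1c(F)c(F)c(F)c(F)c1F`, which bears O3 and C5. As drawn, from left to right, this step is a 1,3-dipolar cycloaddition of a nitrile sulfide to a carbonyl group.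

The drawing asks for two new bonds, C8-O3 and S4-C5. The carbonyl bond O3-C5 drops to a single bond, and C8-N6 goes from a triple to a double bond as drawn. The product is a five-membered ring. C5 ends up with four different groups on it: methyl, the fluorinated ring, O3 and S4. So a stereocentre appears there. What is open at this stage? How far has each new bond come at the saddle point? Where does that point lie between the two ends of the path? Which partner gives up charge, what does it cost to bend each one into shape, and how high is the climb?

The optimised transition state has C8-O3 at 1.88 Å and S4-C5 at 2.70 Å at the transition state. The product end shows a C8-O3 distance of 1.36 Å at the product end of the path and an S4-C5 distance of 1.91 Å. To judge how far each bond has come, note that by bond order is meant the Wiberg bond order in the IAO basis, by charge the IAO charge, at B3LYP-D3(BJ)/def2-SVP. C8-O3 stands at 34% of its change in bond order at the transition state, and S4-C5 stands at 33% of its change in bond order. On that measure, at the transition state, C8-O3 and S4-C5 are about equally far along. And the two bonds already present in the partners? The saddle point has a C8-N6 bond order of 2.20 at the transition state and an O3-C5 bond order of 1.48. The saddle point is early, and the path has a single stage.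

Which way does charge move? Partner A has given up 0.09 e of charge at the transition state, and partner B has taken up 0.09 e of charge at the transition state.

Now the energies. The level is ωB97M-V/def2-TZVP//B3LYP-D3(BJ)/def2-SVP in the gas phase, the energies are given in free energy (low modes after Grimme, 1 M) and a barrier is counted from the separated molecules, unless something else is named. What does the bending cost each partner? The electronic distortion energy of partner A at B3LYP-D3(BJ)/def2-SVP in the gas phase, 18.9 kcal/mol, is larger than that of partner B, 6.3 kcal/mol. Once bent, the two partners meet with an electronic interaction energy of -24.7 kcal/mol between the two distorted partners at the transition state at B3LYP-D3(BJ)/def2-SVP in the gas phase. How high is the climb from the separated molecules? The calculation arrives at a barrier that comes to 17.6 kcal/mol in free energy (low modes after Grimme, 1 M) above the separated molecules at ωB97M-V/def2-TZVP//B3LYP-D3(BJ)/def2-SVP in the gas phase. Where does the step end? The finished ring comes out with a reaction energy of -26.0 kcal/mol in free energy (low modes after Grimme, 1 M) between the separate, relaxed molecules of the two sides at ωB97M-V/def2-TZVP//B3LYP-D3(BJ)/def2-SVP in the gas phase.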